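A: Take the step `C[C:9]#[N+:6][N-:4][C:7](c1ccc(Cl)cc1)=[CH2:1]>>C[C:9]1=[N:6][N:4]=[C:7](c2ccc(Cl)cc2)[CH2:1]1`. On the left, C9 carries a methyl group and a triple bond to N6, which bears the formal plus charge. N4, next to it, bears the formal minus charge. Then comes C7, which carries a para-chlorophenyl ring and a double bond to C1, a methylene end.

B: And on the right?

A: C1 is bonded to C9 there, and C9-C1 is the new bond. C7-C1 drops to a single bond, and N4-C7 rises to a double bond. C9-N6 is drawn double on that side. The product as drawn holds a five-membered ring.

A: The step drawn here, read from left to right, is a 1,5-electrocyclisation of an N-vinyl nitrile imine.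

B: How high is the saddle point on the way there, and what do we mean by "the barrier"? Does one number serve?

A: Fix the convention: energies are given in electronic energy at ωB97M-V/def2-TZVP//B3LYP-D3(BJ)/def2-SVP in the gas phase, unless something else is named, and a barrier is counted from the minimum at the reactant end of the path. The calculation gives a 14.0 kcal/mol barrier in electronic energy above the minimum at the reactant end of the path at ωB97M-V/def2-TZVP//B3LYP-D3(BJ)/def2-SVP in the gas phase.

B: That is the bare electronic energy. Where does the barrier stand once zero-point energy is included?

A: With that term, the step has a 13.3 kcal/mol barrier in electronic energy with zero-point energy above the minimum at the reactant end of the path at ωB97M-V/def2-TZVP//B3LYP-D3(BJ)/def2-SVP in the gas phase.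

B: And the enthalpy?

A: The same saddle point carries a 12.6 kcal/mol barrier in enthalpy above the minimum at the reactant end of the path at ωB97M-V/def2-TZVP//B3LYP-D3(BJ)/def2-SVP in the gas phase.

B: Free energy next?

A: The harmonic treatment yields a 14.4 kcal/mol barrier in free energy (harmonic, 1 atm) above the minimum at the reactant end of the path at ωB97M-V/def2-TZVP//B3LYP-D3(BJ)/def2-SVP in the gas phase.

B: What happens with the low modes?

A: Treated after Grimme, they give a 14.0 kcal/mol barrier in free energy (low modes after Grimme, 1 atm) above the minimum at the reactant end of the path at ωB97M-V/def2-TZVP//B3LYP-D3(BJ)/def2-SVP in the gas phase.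

B: That leaves the standard state. What is it?

A: The standard state is the reference concentration to which every dissolved species in a free energy is referred.

B: Where does the barrier stand on the molar scale?

A: The harmonic treatment there yields a 14.4 kcal/mol barrier in free energy (harmonic, 1 M) above the minimum at the reactant end of the path at ωB97M-V/def2-TZVP//B3LYP-D3(BJ)/def2-SVP in the gas phase. With the low modes after Grimme, the step has a 14.0 kcal/mol barrier in free energy (low modes after Grimme, 1 M) above the minimum at the reactant end of the path at ωB97M-V/def2-TZVP//B3LYP-D3(BJ)/def2-SVP in the gas phase.

B: Where does the step lead?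

A: The step has a reaction energy of -51.8 kcal/mol in electronic energy between the minima at the two ends of the path at ωB97M-V/def2-TZVP//B3LYP-D3(BJ)/def2-SVP in the gas phase. The geometry level gives a reaction energy of -41.4 kcal/mol in electronic energy between the minima at the two ends of the path at B3LYP-D3(BJ)/def2-SVP in the gas phase.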